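What happens to the atoms in this step, and how high is its barrier?

Begin with the groups on and next to the reacting atoms in the reaction as drawn, `C=[C:5]1[O:4][C:7](=O)[C@@:9]1(C)c1ccncc1>>C=[C:5]=[C:9](C)c1ccncc1.O=[C:7]=[O:4]`. As drawn, from left to right, this step is a loss of carbon dioxide from a 4-alkylidene beta-lactone to an allene.

The reactant `C=[C:5]1[O:4][C:7](=O)[C@@:9]1(C)c1ccncc1` holds a four-membered ring of C5, O4, C7 and C9. C5 carries a methylene end through an exocyclic double bond and is singly bonded to the ring oxygen O4 and to C9. C7 is the carbonyl carbon of the lactone: it bears a doubly bonded oxygen outside the ring and is singly bonded to O4 and C9. C9 is a quaternary stereocentre that carries a methyl group and a pyridine ring, attached through the ring carbon opposite the nitrogen. Two bonds break, C9-C7 and O4-C5, and the four-membered ring is gone. C9-C5 rises to a double bond, and C5 now stands between two double bonds in the allene `C=C=C(C)c1ccncc1`. C7-O4 rises to a double bond, and C7 leaves as carbon dioxide, `O=C=O`.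

On geometries from B3LYP-D3(BJ)/def2-SVP throughout: electronic energies in the gas phase, with barriers from the reactant at its lowest located minimum. From M06-2X/def2-TZVP to ωB97M-V/def2-TZVP this step's barrier goes from 50.5 kcal/mol to 49.9 kcal/mol: by -0.6 kcal/mol. That move has a median of -1.1 kcal/mol in its class (60 steps computed alike) and runs from -1.4 kcal/mol to -0.7 kcal/mol in eight of ten: this step lies over the upper end of that span. The barrier at M06-2X/def2-TZVP with the class's median added came within 0.4 kcal/mol of the barrier at ωB97M-V/def2-TZVP in eight of ten or more of these steps: allow for as much on a next step of the class. This step's own barriers, 50.5 kcal/mol at M06-2X/def2-TZVP and 49.9 kcal/mol at ωB97M-V/def2-TZVP, differ by 0.6 kcal/mol; with the median added the sum reads 49.4 kcal/mol and misses by 0.5 kcal/mol: outside the allowance. This step is itself among the 60 steps counted.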